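Look at what hangs on the reacting atoms in `O=C1CC[N+:6](=[CH2:3])[N-:5]1.c1cc(C[C:7]#[CH:4])co1>>O=C1CC[N:6]2[CH2:3][C:7](Cc3ccoc3)=[CH:4][N:5]12`. In the left-hand ring, N5 carries the negative charge and sits beside the carbonyl group, while N6 carries the positive charge and the exocyclic methylene carbon C3. That ring has five members. On the alkyne, C4 is the terminal carbon with its hydrogen, and C7 carries a methylene link to the furan ring.

The step drawn here, read from left to right, is a 1,3-dipolar cycloaddition of an azomethine imine to an alkyne.

Two bonds form, C3-C7 and N5-C4. C3-N6 drops to a single bond, and C7-C4 drops to a double bond. The product is a fused pair of five-membered rings.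

From these structures the forecaster reasoned that the carbonyl group would spread the negative charge on N5 and raise the barrier somewhat. The forecaster judged the alkyne an unactivated partner with ordinary orbital matching. The forecaster expected a barrier typical of such an alkyne meeting a stabilized but constrained dipole. The forecaster reasoned that trading an alkyne pi bond and a carbon-nitrogen pi bond for two new single bonds should release a great deal of energy. The forecaster thought that the lost delocalization of the dipole and the new fused frame would give some of that back.

How high is the climb? The setting, unless another is named: electronic energy, ωB97M-V/def2-TZVP//B3LYP-D3(BJ)/def2-SVP, the gas phase, with a barrier measured from the separated molecules. This step has a barrier that comes to 9.1 kcal/mol in electronic energy above the separated molecules at ωB97M-V/def2-TZVP//B3LYP-D3(BJ)/def2-SVP in the gas phase. As for the height of that climb, the blind forecast of 15.0 kcal/mol for the barrier in electronic energy above the separated molecules at ωB97M-V/def2-TZVP//B3LYP-D3(BJ)/def2-SVP in the gas phase was 5.9 kcal/mol too high.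

Next come the vibrations. Zero-point energy brings a barrier that comes to 10.5 kcal/mol in electronic energy with zero-point energy above the separated molecules at ωB97M-V/def2-TZVP//B3LYP-D3(BJ)/def2-SVP in the gas phase. Counted as a shift, at B3LYP-D3(BJ)/def2-SVP in the gas phase, electronic energy with zero-point energy in place of electronic energy raises the barrier, counted from the separated molecules, by 1.4 kcal/mol. The thermal correction comes after that, and enthalpy gives a barrier that comes to 9.9 kcal/mol in enthalpy above the separated molecules at ωB97M-V/def2-TZVP//B3LYP-D3(BJ)/def2-SVP in the gas phase. For the same swap, at B3LYP-D3(BJ)/def2-SVP in the gas phase, enthalpy in place of electronic energy moves the barrier, counted from the separated molecules, by 0.8 kcal/mol: the two values count as about the same.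

What goes into a rate constant is the activation term that weighs heat against disorder at a given temperature. The plain harmonic treatment shows a barrier that comes to 23.9 kcal/mol in free energy (harmonic, 1 atm) above the separated molecules at ωB97M-V/def2-TZVP//B3LYP-D3(BJ)/def2-SVP in the gas phase. At B3LYP-D3(BJ)/def2-SVP in the gas phase, free energy (harmonic, 1 atm) in place of electronic energy raises the barrier, counted from the separated molecules, by 14.8 kcal/mol. The low modes get their own treatment next, and that version shows a barrier that comes to 24.4 kcal/mol in free energy (low modes after Grimme, 1 atm) above the separated molecules at ωB97M-V/def2-TZVP//B3LYP-D3(BJ)/def2-SVP in the gas phase.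

The remaining choice is the standard state. The harmonic version in the other standard state shows a barrier that comes to 22.0 kcal/mol in free energy (harmonic, 1 M) above the separated molecules at ωB97M-V/def2-TZVP//B3LYP-D3(BJ)/def2-SVP in the gas phase. The low-mode version in that standard state shows a barrier that comes to 22.6 kcal/mol in free energy (low modes after Grimme, 1 M) above the separated molecules at ωB97M-V/def2-TZVP//B3LYP-D3(BJ)/def2-SVP in the gas phase.

That leaves where the step leads. The step delivers a reaction energy of -51.4 kcal/mol in electronic energy between the minima at the two ends of the path at ωB97M-V/def2-TZVP//B3LYP-D3(BJ)/def2-SVP in the gas phase. The same path also carries a reaction energy of -52.4 kcal/mol in electronic energy between the minima at the two ends of the path at B3LYP-D3(BJ)/def2-SVP in the gas phase. The separated species show a reaction energy of -59.9 kcal/mol in electronic energy between the separate, relaxed molecules of the two sides at ωB97M-V/def2-TZVP//B3LYP-D3(BJ)/def2-SVP in the gas phase. The blind forecast of -49.0 kcal/mol for the reaction energy in electronic energy between the separate, relaxed molecules of the two sides at ωB97M-V/def2-TZVP//B3LYP-D3(BJ)/def2-SVP in the gas phase was 10.9 kcal/mol too high.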